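The bonds to be broken in `O[C@H:2]1[CH2:7][CH2:4][C@H:3]1O>>O[CH:3]=[CH2:4].O[CH:2]=[CH2:7]` are C2-C3 and C7-C4. The bonds that change in this step: two carbon-carbon bonds break and two carbon-carbon single bonds become double bonds; the members of its class, steps that start from one molecule, drawn from two public data sets and recomputed here, share this pattern. Of a structure only the changing bonds, and which of them have an atom in common, decide on membership; 10 non-hydrogen atoms is the largest member's size.

What is the reactant? It is a cyclobutane diol, a four-membered carbon ring in which C2 is joined to C7, C7 to C4, C4 to C3, and C3 back to C2.

What sits at the reacting atoms? C2 and C3 each bear one hydroxyl group and one hydrogen, and both are stereocentres as drawn. C7 and C4 are methylene carbons with two hydrogens each.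

Which ring bonds are lost? C2-C3 joins the two hydroxyl-bearing carbons, and C7-C4 joins the two methylene carbons. These two bonds lie on opposite sides of the ring. At the saddle point, C2, C7, C4 and C3 form a ring of four atoms.

What is new in the products? The ring is gone, and two molecules of ethenol stand in its place. C2-C7 rises to a double bond in one, and C4-C3 rises to a double bond in the other. Each hydroxyl group now stands on a doubly bonded carbon, and C7 and C4 are methylene ends.

Counted from the minimum at the reactant end of the path: electronic energies, gas phase, geometries from B3LYP-D3(BJ)/def2-SVP throughout. At M06-2X/def2-TZVP this step's barrier is 93.2 kcal/mol, at ωB97M-V/def2-TZVP 94.9 kcal/mol: a move by +1.7 kcal/mol. Its class, 67 steps computed alike, has a median of +2.1 kcal/mol for that change, with eight of ten from -0.6 kcal/mol to +3.0 kcal/mol: this step lies inside that span. The class moves by +2.1 kcal/mol in the median, by less than its allowance; on a single step the median may help or not; the barrier at ωB97M-V/def2-TZVP of a next step computed alike is estimated by its barrier at M06-2X/def2-TZVP with the class's median added, give or take 2.7 kcal/mol: the sum lay that near in eight of ten or more of the steps counted. This step's own barriers, 93.2 kcal/mol at M06-2X/def2-TZVP and 94.9 kcal/mol at ωB97M-V/def2-TZVP, differ by 1.7 kcal/mol; the sum with the median, 95.3 kcal/mol, is 0.4 kcal/mol off, within the allowance. This step belongs to the 67 steps counted.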